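`[H]/N=[C:3](/N)[N+:4](=C)/[C:6]([O-])=[CH:9]/C`

Two bonds to deal with. C9-C3 forms and C3-N4 breaks. That is the whole change in connectivity as drawn, so let me look at who these atoms are.

The reactant is `[H]/N=[C:3](/N)[N+:4](=C)/[C:6]([O-])=[CH:9]/C`. C3 is the amidine carbon: it carries an imine nitrogen, an amino group, and N4. N4 is the positively charged nitrogen, doubly bonded to a methylene group and singly bonded to C6. C6 bears the negatively charged oxygen and is doubly bonded to C9. C9 carries a hydrogen and a methyl group. The chain I care about runs C3, N4, C6, C9.

The product is `[H]/N=[C:3](/N)[CH:9](C)[C:6](=O)[N:4]=C`. Now C3 sits on C9, and N4 keeps only C6 and its methylene group. C6 has become a carbonyl carbon. The formal charges are gone. C9-C6 drops to a single bond. So the amidine carbon leaves one end of the three-atom unit N4, C6, C9 and lands on the other end.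

My questions. Where do the atoms stand at the start of the stretch in which the bonds change, and what is the energy there? Where does the transition state lie? How high is it? Does the change run in one stage or in several? How much of each bond is there near the product end?

I need conventions in place. For the bonding measures, charges are IAO charges and bond orders are Wiberg bond orders in the IAO basis. For the energies, the level is B3LYP-D3(BJ)/def2-SVP in the gas phase and the energies are given in electronic energy, unless something else is named; a barrier is counted from the minimum at the reactant end of the path.

I begin at the reactant end and look at the C3 to C9 distance and at the bond that still holds C3 on N4. 2% into the stretch of the path in which the bonds change, the electronic energy at B3LYP-D3(BJ)/def2-SVP in the gas phase stands at 19.2 kcal/mol above the minimum at the reactant end of the path; C9-C3 is 2.51 Å long (bond order 0.04), C3-N4 is 1.54 Å long (0.85).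

Next, the top of the path. I want its position. In the calculation, the transition state lies at 36% of the stretch of the path in which the bonds change. As for its character, judged by how far the bond changes have come, the transition state is central.

Now the height. The path's own top corresponds to a 34.5 kcal/mol barrier in electronic energy above the minimum at the reactant end of the path at B3LYP-D3(BJ)/def2-SVP in the gas phase. A single-point refinement on the same geometries yields a 38.1 kcal/mol barrier in electronic energy above the minimum at the reactant end of the path at ωB97M-V/def2-TZVP//B3LYP-D3(BJ)/def2-SVP in the gas phase.

Then the shape of the change. Is there a pause somewhere, with C3 held by neither neighbour? The computed answer: along the path the bonds change in one stage.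

I also want a marker for each bond separately. For the bond that forms, C9-C3 is half changed at 50% of the stretch of the path in which the bonds change. For the bond that breaks, C3-N4 is half changed at 35% of that stretch.

One stop remains, on the product side of the top. What to look at there: how close C3 has come to C9, what is left between C3 and N4, and where the energy stands. 73% into the stretch of the path in which the bonds change, the electronic energy at B3LYP-D3(BJ)/def2-SVP in the gas phase stands at 13.8 kcal/mol above the minimum at the reactant end of the path; C9-C3 is 1.95 Å long (bond order 0.72), C3-N4 is 2.18 Å long (0.10).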